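What sits on the reacting atoms, and what can anyone say before a single energy is known? The reaction as drawn is `[CH:5](=[N:1]\c1ccc(F)cc1)/[C@H]1[C@H]2C=C[C@@H](C1)C2.C1[CH:3]=[C:4](CCO1)[N:6]1[C@H]([C:8]([OH:9])=O)CCC1>>[C:8](=O)([C@@H]1CCC/[N+:6]1=[C:4]1\CCOC[C@@H:3]1[C@@H:5]([NH:1]c1ccc(F)cc1)[C@@H]1C[C@H]2C[C@@H]1C=C2)[O-:9]`. In the substrate, C5 is double-bonded to N1. C5 bears a bicyclic ring with a carbon-carbon double bond of its own, and N1 bears a para-fluorophenyl ring. The pyranone proline enamine holds a six-membered ring with one oxygen in it and a five-membered ring with one nitrogen in it. C3 and C4 belong to the oxygen ring, N6 belongs to the nitrogen ring, and C4 is bonded to N6. The acid group, with C8, O9 and H9, stands on the ring carbon next to N6. Between the two sides C5-C3 forms, N1-H9 forms and H9-O9 breaks. C4-C3 becomes a single bond, N6-C4 turns into a double bond and N1-C5 becomes a single bond. The product carries a positive charge on N6 and a negative charge on O9.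

The drawing shows an addition of a proline enamine to an imine.

What could be expected from the structures? The forecaster reasoned that the partners would attract each other strongly, through the acid at N1 and through dispersion involving the aryl and bicyclic groups. It expected that attraction to cancel much of the intrinsic barrier. Two costs were expected against it: charge separation in the gas phase, and a new bond between two encumbered carbons. For the energy of the step, the forecaster reasoned that trading a carbon-nitrogen pi bond for a carbon-carbon sigma bond should pay. It expected the ion pair to be penalised in the gas phase, but it expected close pairing to soften that. The forecaster concluded that the step should run downhill.

What does a barrier mean here? Read every figure this way: counting starts at the separated molecules, with gas-phase electronic energy, unless said otherwise. The origin of the energies and structures is a neural network potential named OrbMol v2.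

How high, then, is the saddle point? The computation finds a barrier of 9.5 kcal/mol, in electronic energy, above the separate molecules. The blind forecast of 6.0 kcal/mol for the barrier in electronic energy above the separate molecules lies 3.5 kcal/mol under the calculated value. One initial conformer stands behind the barrier.

Is electronic energy the whole question? The next kind of energy to ask about is free energy. The treatment of low modes after Grimme gives each vibration an entropy between that of a harmonic oscillator and that of a free rotor, closer to the rotor the softer the vibration, and leaves zero-point energy and enthalpy harmonic. In free energy the saddle point carries a barrier of 26.6 kcal/mol, in free energy (Grimme's treatment of low modes, 1 atm and 298 K), above the separated molecules. The barrier measured from the separate molecules grows by 17.1 kcal/mol as free energy is used instead of electronic energy.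

Must the count begin with the isolated molecules? The two partners lying in contact offer another zero. From that zero the saddle point has a barrier of 25.8 kcal/mol, in electronic energy, above the partners' complex. Counting from the complex of both partners instead of the isolated molecules adds 16.3 kcal/mol to the electronic barrier. In free energy the same zero brings a barrier of 27.3 kcal/mol, in free energy, above the two partners' complex.

Where does the step lead? The step has a reaction energy of -9.4 kcal/mol, in electronic energy, between the separate, relaxed molecules of the two sides. The blind forecast of -10.0 kcal/mol for the reaction energy in electronic energy between the separate, relaxed molecules of both sides lies 0.6 kcal/mol under the calculated value. The step also has a reaction energy of 6.8 kcal/mol, in electronic energy, from one end of the path to the other (from the complex, not from the isolated molecules). The potential was fitted to ωB97M-V in def2-TZVPD. A fit to DFT on similar steps lowered the energy of the saddle point by three tenths of a kcal/mol. Zero-point energy is left out of the electronic energies, and a hydrogen moves in this step.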